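Of the two new bonds in this step, which has come further when the system crosses its transition state?

The drawn structures lay out the task: `O=[C:6]=[C:1](F)F.CC(=O)[C:5]#[C:7]C(C)(C)C>>CC(=O)[C:5]1=[C:7](C(C)(C)C)[C:6](=O)[C:1]1(F)F`. As drawn, from left to right, this step is a [2+2] cycloaddition of a ketene with an alkyne to a cyclobutenone. Partner A is `O=[C:6]=[C:1](F)F`, which bears C1 and C6, and partner B is `CC(=O)[C:5]#[C:7]C(C)(C)C`, which bears C5 and C7.

Which bonds have to change? Two bonds form, C1-C5 and C6-C7. The product `CC(=O)[C:5]1=[C:7](C(C)(C)C)[C:6](=O)[C:1]1(F)F` holds a four-membered ring. C1-C6 drops to a single bond. C7-C5, a triple bond in partner B, is drawn as the double bond of the ring.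

Which groups sit at the reacting atoms? In partner A, C1 carries two fluorines and C6 carries the oxygen. In partner B, C5 bears the acetyl group and C7 bears the tert-butyl group. Do the two contacts close evenly, or does one of them run ahead of the other?

How far apart are these carbons at the saddle point? The optimised structure has C1-C5 at 2.73 Å and C6-C7 at 2.01 Å at the transition state. The finished ring has C1-C5 measuring 1.52 Å at the product end of the path and C6-C7 measuring 1.51 Å.

How far has each bond come in electronic terms? By bond order is meant the Wiberg bond order in the IAO basis, by charge the IAO charge, at B3LYP-D3(BJ)/def2-SVP. The calculation finds a bond order of 0.07 for C1-C5 at the transition state and a bond order of 0.31 for C6-C7. The two multiple bonds of the partners stand at a bond order of 1.45 for C1-C6 and a bond order of 2.40 for C7-C5. C1-C5 stands at 7% of its change in bond order, and C6-C7 stands at 31% of its change in bond order.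

Which motion carries the system across? The saddle point has a single imaginary frequency of 302i cm-1. Of the stretching of the two forming bonds in the imaginary mode, C6-C7 makes up 96%.

In what sequence does the ring close, then? Along the path C1-C5 lags behind C6-C7, and the path runs in two stages through a single transition state, with no minimum between them.

Where between the two ends does this point lie? This is an early transition state, and on average the two forming bonds stand at 19% of their change in bond order at the transition state.

Which partner gives electrons on the way there? The frontier orbitals come in here: the gap from the HOMO of partner B to the LUMO of partner A at B3LYP-D3(BJ)/def2-SVP, 4.3 eV, is smaller than the gap from the HOMO of partner A to the LUMO of partner B at B3LYP-D3(BJ)/def2-SVP, 5.2 eV. At the saddle point, partner B has given up 0.17 e of charge at the transition state, and partner A has taken up 0.17 e of charge at the transition state.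

That leaves the energy profile: how high is the barrier, and where does the step end? Energies are given in electronic energy with zero-point energy at ωB97M-V/def2-TZVP//B3LYP-D3(BJ)/def2-SVP in the gas phase and a barrier is counted from the complex of the two partners, unless something else is named. The calculation gives an 11.6 kcal/mol barrier in electronic energy with zero-point energy above the complex of the two partners at ωB97M-V/def2-TZVP//B3LYP-D3(BJ)/def2-SVP in the gas phase. The step ends with a reaction energy that comes to -65.3 kcal/mol in electronic energy with zero-point energy between the minima at the two ends of the path at ωB97M-V/def2-TZVP//B3LYP-D3(BJ)/def2-SVP in the gas phase.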